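What has to happen in `CC(C)C[C:3](=[O:6])[CH:1]=[C:4]=[O:5].C[C:2](C(F)(F)F)=[O:9]>>CC(C)C[C:3]1=[CH:1][C:4](=[O:5])[O:9][C@@:2](C)(C(F)(F)F)[O:6]1`, and how high is the barrier?

Start with the bonds. Two bonds form: O6-C2 and C4-O9. In the acylketene `CC(C)C[C:3](=[O:6])[CH:1]=[C:4]=[O:5]`, O6 is the ketone oxygen on C3, and C4 is the ketene carbon, doubly bonded to C1 on one side and to O5 on the other. In the ketone `C[C:2](C(F)(F)F)=[O:9]`, C2 is the carbonyl carbon, carrying a methyl group and a trifluoromethyl group, and O9 is its oxygen. So the ketone oxygen of the acylketene binds the carbonyl carbon of the other molecule, and that molecule's oxygen binds the ketene carbon.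

No bond has to be lost outright, and no atom leaves. What gives way is double-bond character. C2-O9 drops to a single bond, and C2 ends up with four single bonds: to O6, to O9, to the methyl group and to the trifluoromethyl group. O6-C3 drops to a single bond as well, and so does C1-C4. C3-C1 rises to a double bond. C3 therefore swaps its double bond to oxygen for a double bond to carbon, while still holding O6 and the isobutyl group, which takes no other part. C4 starts with two double bonds. C4-O5 is drawn double on both sides, and C4 ends up with O5 as its carbonyl oxygen and O9 as a second oxygen on a single bond.

Now walk round the product `CC(C)C[C:3]1=[CH:1][C:4](=[O:5])[O:9][C@@:2](C)(C(F)(F)F)[O:6]1`: from C3 to C1, C4, O9, C2, O6 and back to C3, a ring of six atoms. C2 is a stereocentre in this ring, as drawn.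

How high is the barrier for this step?

Energies are electronic, at B3LYP-D3(BJ)/def2-SVP; the barrier is counted from the complex of the two partners; each number in a solvent rests on single points at the gas-phase geometries and is set against the gas phase; 0.5 kcal/mol or less counts as about the same. For this step the calculation finds a barrier of 7.6 kcal/mol in the gas phase. In acetonitrile the conductor-like model raises the barrier by 0.4 kcal/mol and SMD lowers it by 0.2 kcal/mol: both count as about the same as in the gas phase. In toluene the conductor-like model raises the barrier by 0.2 kcal/mol and SMD lowers it by 0.2 kcal/mol: both count as about the same as in the gas phase. In the conductor-like model the barrier comes out about the same in acetonitrile and in toluene: 0.2 kcal/mol apart. By charge is meant the IAO charge. The labelled atoms are the ring atoms C1, C2, C3, C4, O6 and O9 of the product as drawn and the carbonyl oxygen O5 on C4, and the bonds that change at them are O6-C2 and C4-O9, which form, and C3-C1, O6-C3, C1-C4, C2-O9 and C4-O5, whose bond orders change. At the transition state the labelled atoms bear about as much charge, signs aside, as at the reactant end of the path. In every 100 steps computed alike whose labelled atoms bear about as much charge, signs aside, at the transition state, acetonitrile in the conductor-like model lowers the barrier in 47, raises it in 18 and leaves it about the same in 35: this step belongs to the 35 with about the same barrier; in SMD acetonitrile leaves this step's barrier about the same.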